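Seen cold, from structures alone, the drawing `c1ccc([C:6]#[N+:8][S-:5])cc1.C/[CH:3]=[CH:1]\C=O>>C[C@H:3]1[C:6](c2ccccc2)=[N:8][S:5][C@H:1]1C=O` brings one first thought to mind: a chain of three atoms attached to a phenyl ring meets a carbon-carbon double bond, and a ring closes. As drawn, from left to right, this step is a 1,3-dipolar cycloaddition of a nitrile sulfide to an alkene. Partner A is `[S-:5][N+:8]#[C:6]c1ccccc1`, which bears S5, C6 and N8, and partner B is `C/[CH:3]=[CH:1]\C=O`, which bears C1 and C3.

In partner A the phenyl ring stands on C6, C6 is triply bonded to N8, and N8 carries S5. The formal negative charge is drawn on S5 and the formal positive charge on N8. In partner B a methyl group stands on C3 and an aldehyde group on C1, and these two carbons share the double bond. Two bonds form, C6-C3 and S5-C1. The product is drawn with a five-membered ring. In that drawing C3-C1 drops to a single bond, and C6-N8 drops to a double bond. The phenyl ring, the methyl group and the aldehyde group keep their places on the atoms that bear them.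

The forecaster reasoned that a nitrile sulfide would be a highly reactive dipole, and it expected the barrier above the complex of the two partners to reflect that. The forecaster reasoned that the aldehyde would pull electron density from C3. It thought C6-C3 the better matched of the two atom pairs. The forecaster expected the carbon-carbon bond to stand nearer its final length at the saddle point, since that bond would be the shorter one in the product. S5-C1 should still be loose at that stage, since it would be the longer bond in the product. The forecaster concluded that the transition state would be early, since both partial bonds should stand distant from their final lengths and partner A should be hardly bent.

Now for the calculation. For the energies, the level is ωB97M-V/def2-TZVP//B3LYP-D3(BJ)/def2-SVP in the gas phase, the energies are given in electronic energy and a barrier is counted from the complex of the two partners, unless something else is named. Across the whole path the calculation gives a -38.0 kcal/mol reaction energy in electronic energy between the minima at the two ends of the path at ωB97M-V/def2-TZVP//B3LYP-D3(BJ)/def2-SVP in the gas phase. The path has a single stage, and its saddle point has a single imaginary frequency of 328i cm-1. One computed height of the climb is a 3.0 kcal/mol barrier in electronic energy above the separated molecules at B3LYP-D3(BJ)/def2-SVP in the gas phase. Next comes a 16.1 kcal/mol barrier in electronic energy above the complex of the two partners at ωB97M-V/def2-TZVP//B3LYP-D3(BJ)/def2-SVP in the gas phase; the blind forecast of 13.0 kcal/mol for the barrier in electronic energy above the complex of the two partners at ωB97M-V/def2-TZVP//B3LYP-D3(BJ)/def2-SVP in the gas phase came out 3.1 kcal/mol too low.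

Reaching the geometry of the saddle point costs each partner energy, and the electronic distortion energy of partner A at B3LYP-D3(BJ)/def2-SVP in the gas phase, 14.7 kcal/mol, is larger than that of partner B, 5.6 kcal/mol. Beside these figures the calculation places an electronic interaction energy of -17.4 kcal/mol between the two distorted partners at the transition state at B3LYP-D3(BJ)/def2-SVP in the gas phase.

The transition state examined is the s-cis one, with the oxygen of the carbonyl group on C1 on the same side of its bond to C1 as the double bond C3-C1. At the carbon end of the new ring, the optimised structure has C6-C3 at 2.20 Å at the transition state; the forecast of 2.25 Å for C6-C3 came out 0.05 Å too long, which counts as a hit. The sulfur end shows S5-C1 at 2.77 Å, and the forecast of 2.55 Å for S5-C1 came out 0.22 Å too short. Once the ring has closed, the computed structure has C6-C3 at 1.53 Å at the product end of the path and S5-C1 at 1.87 Å.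

For the electronic picture, by bond order is meant the Wiberg bond order in the IAO basis, by charge the IAO charge, at B3LYP-D3(BJ)/def2-SVP. Charge passes between the partners on the way to the saddle point: partner A has given up 0.09 e of charge at the transition state, and partner B has taken up 0.09 e of charge at the transition state. The sulfur atom is the one to watch in partner A, with -0.10 e on S5 at the reactant end of the path and 0.09 e on S5 at the transition state. Among the multiple bonds, the saddle point shows a C6-N8 bond order of 2.09 and a C3-C1 bond order of 1.53. For the forming bonds, the bond order of S5-C1 at the transition state, 0.20, is smaller than that of C6-C3, 0.32.

How far have the two forming bonds come? C6-C3 has made 32% of its change in bond order at the transition state, and S5-C1 has made 22% of its change in bond order. On average the two forming bonds stand at 27% of their change in bond order, with a synchronicity of 0.80 at the transition state. The blind forecast that the transition state would be early holds: the saddle point is early.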